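`c1n[c:3](C2OCCO2)[n:8][n:1][cH:6]1.CO[C:2]#[CH:7]`

Two carbon-carbon bonds, C6-C2 and C3-C7, have to form and two ring bonds, C6-N1 and N8-C3, have to break in `c1n[c:3](C2OCCO2)[n:8][n:1][cH:6]1.CO[C:2]#[CH:7]>>CO[c:2]1[cH:6]cn[c:3](C2OCCO2)[cH:7]1.[N:8]#[N:1]`. Partner A is `[cH:6]1cn[c:3](C2OCCO2)[n:8][n:1]1`, which bears N1, C3, C6 and N8, and partner B is `[CH:7]#[C:2]OC`, which bears C2 and C7. As drawn, from left to right, this step is a Diels-Alder reaction of a triazine or pyridazine with an alkyne in which dinitrogen leaves in the same kinetic step. From the saddle point the path followed at this level leads down to the aromatic ring and dinitrogen; at the bicyclic adduct's geometry, far below the saddle point, it crosses a nearly flat shelf, falling only a little, without stopping at a minimum: on this path cycloaddition and loss of dinitrogen are one step.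

Partner A is a six-membered ring with three nitrogen atoms. Within that ring, C6 carries a hydrogen, and C3, which stands between N8 and the third ring nitrogen, carries a five-membered ring with two oxygen atoms. In partner B, the methoxy group sits on C2 and a hydrogen sits on C7. As drawn, C6 pairs with the methoxy-bearing carbon and C3 with the hydrogen-bearing carbon, while N1 and N8 stay bonded to each other and leave as dinitrogen. The product is a six-membered ring with one nitrogen atom.

By bond order is meant the Wiberg bond order in the IAO basis, by charge the IAO charge, at B3LYP-D3(BJ)/def2-SVP. Several questions arise from these structures. How long are the four bonds at the saddle point, and how far has each come? Do the new bonds grow at one pace? Does ring opening keep up with them? Which frontier orbitals of the two partners lie closer? What does it cost to bend each partner into shape, how high is the climb, and where does the step end?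

The optimised saddle point has C6-C2 at 2.16 Å and C3-C7 at 2.20 Å and C6-N1 at 1.38 Å and N8-C3 at 1.38 Å at the transition state. The ring bonds start from a C6-N1 distance of 1.33 Å at the reactant end of the path and an N8-C3 distance of 1.34 Å. In terms of bond order, the bond order of C6-C2 at the transition state, 0.32, and that of C3-C7, 0.32, are about the same, while the bond order of C6-N1 at the transition state, 1.27, is larger than that of N8-C3, 1.21. Inside each partner, N1-N8 and C2-C7 remain intact, and the same structure has N1-N8 with a bond order of 1.61 at the transition state and C2-C7 with a bond order of 2.35.

Progress comes next. For the new bonds, C6-C2 stands at 24% of its change in bond order, and C3-C7 stands at 23% of its change in bond order. For the ring bonds, C6-N1 stands at 14% of its change in bond order, and N8-C3 stands at 15% of its change in bond order. Along the path C6-C2 and C3-C7 change together. As for the sequence, along the path C6-C2 changes before C6-N1, and along the path C3-C7 changes before N8-C3. The four forming and breaking bonds have made 19% of their change in bond order on average at the transition state, and this is an early transition state. The path runs in two stages through a single transition state, with no minimum between them.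

Turning to the frontier orbitals, the gap from the HOMO of partner B to the LUMO of partner A at B3LYP-D3(BJ)/def2-SVP, 4.3 eV, is smaller than the gap from the HOMO of partner A to the LUMO of partner B at B3LYP-D3(BJ)/def2-SVP, 8.0 eV. Does the charge on partner B shift at the reacting carbons? The hydrogen-bearing carbon is C7 with a charge of -0.34 e at the reactant end of the path and C7 with a charge of -0.30 e at the transition state. The methoxy-bearing carbon is C2 with a charge of 0.14 e at the reactant end of the path and C2 with a charge of 0.17 e at the transition state.

Energies remain. The setting, unless another is named: electronic energy, ωB97M-V/def2-TZVP//B3LYP-D3(BJ)/def2-SVP, the gas phase, with a barrier measured from the complex of the two partners. What is the price of bending the partners, and what does their contact pay back? The 21.2 kcal/mol of electronic energy to distort partner A, the 12.3 kcal/mol of electronic energy to distort partner B and the electronic interaction energy of -17.4 kcal/mol between them add up to the barrier of 16.1 kcal/mol in electronic energy above the separated molecules at B3LYP-D3(BJ)/def2-SVP in the gas phase. Counted from the complex, the calculation gives a barrier that comes to 26.6 kcal/mol above the complex of the two partners, in electronic energy at ωB97M-V/def2-TZVP//B3LYP-D3(BJ)/def2-SVP in the gas phase. For the end of the step, the computed figure is a reaction energy of -108.8 kcal/mol between the minima at the two ends of the path, in electronic energy at ωB97M-V/def2-TZVP//B3LYP-D3(BJ)/def2-SVP in the gas phase.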